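On the board we have an allylic cyanate: one carbon carries a tert-butoxy group, a vinyl group and, through oxygen, the cyano group. The product is an allyl isocyanate with a tert-butyl enol ether at the other end of the chain. The whole reaction reads `CC(C)(C)O[C@H:2]([CH:9]=[CH2:5])[O:3][C:1]#[N:8]>>CC(C)(C)O/[CH:2]=[CH:9]/[CH2:5][N:8]=[C:1]=[O:3]`. As drawn, N8-C5 forms and O3-C2 breaks, and the reacting atoms make a ring of six at the transition state.

Atom by atom, the IAO charge, at B3LYP-D3(BJ)/def2-SVP, in e at the reactant end of the path, then at the transition state, then at the product end: N8 -0.33, -0.43, -0.30; C1 0.29, 0.32, 0.48; O3 -0.34, -0.47, -0.37; C2 0.28, 0.24, 0.06; C9 -0.14, -0.17, -0.23; C5 -0.26, -0.18, -0.11.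

O3 is the cyanate oxygen, the atom that ties the cyano carbon C1 to the carbon bearing the tert-butoxy group. In the calculation, the largest shift toward negative charge among the labelled atoms on the way to the transition state is O3's: 0.13 e. Signs left aside, there is more charge on the labelled atoms at the transition state than at the reactant end of the path or at the product end.

Again reactant end, transition state, product end of the path: the Wiberg orders (IAO basis, at B3LYP-D3(BJ)/def2-SVP) of the bonds that change: N8-C5 0.00, 0.09, 0.99; O3-C2 0.73, 0.27, 0.00; C1-O3 1.20, 1.44, 1.85; C2-C9 1.02, 1.21, 1.82; N8-C1 2.73, 2.48, 2.01; C9-C5 1.95, 1.74, 1.02.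

We look at the two bonds at the open ends of the ring. O3-C2 joins the cyanate oxygen to the carbon that also holds the tert-butoxy oxygen, and N8-C5 joins the cyanate nitrogen to the terminal methylene carbon of the vinyl group. By the computed orders, among the bonds that form or break the one furthest along at the transition state is O3-C2, which breaks, at 63% of its change in bond order; the one least far along is N8-C5, which forms, at 8%. Over the bonds that form or break (N8-C5 and O3-C2), and not over those that only change their order, the synchronicity at the transition state comes to 0.23; at 1 all of them would have gone through the same share of their change in bond order.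

The oxygen O3 keeps its bond to the cyano carbon C1 on both sides of the drawing, single in the cyanate and double in the isocyanate group. Added up over the changing bonds that end at one atom, the Wiberg orders at the reactant end of the path, at the transition state and at the product end come to: O3 (O3-C2 and C1-O3): 1.93, 1.71, 1.85, lowest at the transition state.

For this shift of the cyanate group along the allyl chain we get a barrier in electronic energy above the reactant at its lowest located minimum at ωB97M-V/def2-TZVP//B3LYP-D3(BJ)/def2-SVP in the gas phase that comes to 10.4 kcal/mol.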